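`O=[C:3]1[CH2:9][CH:5]=[C:1]1C(F)F`

The difluoromethyl group sits on C1, and C1 stands next to the carbonyl carbon C3. C1 is doubly bonded to C5, C5 is bonded to the methylene carbon C9, and C9 is bonded to C3. The ring as drawn has four atoms. The step is drawn as `O=[C:3]1[CH2:9][CH:5]=[C:1]1C(F)F>>O=[C:3]=[C:1](C(F)F)[CH:5]=[CH2:9]`. Read across the arrow, C3-C9 breaks, C3-C1 rises to a double bond, C5-C9 rises to a double bond, and C1-C5 drops to a single bond. The step drawn here, read from left to right, is an electrocyclic ring opening of a cyclobutenone to a vinylketene.

How high is the saddle point of this step? Which kind of energy is meant when that height is quoted, and from which point is it counted? As a convention, barriers are counted from the reactant at its lowest located minimum; unless something else is named they are given in electronic energy, in the gas phase, at ωB97M-V/def2-TZVP//B3LYP-D3(BJ)/def2-SVP.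

The count begins with the saddle point itself, where the calculation gives a barrier of 28.1 kcal/mol in electronic energy above the reactant at its lowest located minimum at ωB97M-V/def2-TZVP//B3LYP-D3(BJ)/def2-SVP in the gas phase. The vibrations of reactant and saddle point enter next, with a barrier of 26.5 kcal/mol in electronic energy with zero-point energy above the reactant at its lowest located minimum at ωB97M-V/def2-TZVP//B3LYP-D3(BJ)/def2-SVP in the gas phase. The enthalpy of activation is the enthalpy of the saddle point minus the enthalpy of the reactant. For this step, the computed value is a barrier of 26.6 kcal/mol in enthalpy above the reactant at its lowest located minimum at ωB97M-V/def2-TZVP//B3LYP-D3(BJ)/def2-SVP in the gas phase. Free energy is the next kind, with a barrier of 26.3 kcal/mol in free energy (harmonic, 1 atm) above the reactant at its lowest located minimum at ωB97M-V/def2-TZVP//B3LYP-D3(BJ)/def2-SVP in the gas phase. The treatment of the low modes is a further choice, and here the calculation arrives at a barrier of 26.4 kcal/mol in free energy (low modes after Grimme, 1 atm) above the reactant at its lowest located minimum at ωB97M-V/def2-TZVP//B3LYP-D3(BJ)/def2-SVP in the gas phase. With the standard state as the last choice, the values are a barrier of 26.4 kcal/mol in free energy (low modes after Grimme, 1 M) above the reactant at its lowest located minimum at ωB97M-V/def2-TZVP//B3LYP-D3(BJ)/def2-SVP in the gas phase and a barrier of 26.3 kcal/mol in free energy (harmonic, 1 M) above the reactant at its lowest located minimum at ωB97M-V/def2-TZVP//B3LYP-D3(BJ)/def2-SVP in the gas phase.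

The same corrections can also be stated as shifts of the barrier. Going from electronic energy to electronic energy with zero-point energy at B3LYP-D3(BJ)/def2-SVP in the gas phase lowers the barrier, counted from the reactant at its lowest located minimum, by 1.6 kcal/mol. Going from electronic energy to enthalpy at B3LYP-D3(BJ)/def2-SVP in the gas phase lowers the barrier, counted from the reactant at its lowest located minimum, by 1.6 kcal/mol. For the harmonic treatment, going from electronic energy to free energy (harmonic, 1 atm) at B3LYP-D3(BJ)/def2-SVP in the gas phase lowers the barrier, counted from the reactant at its lowest located minimum, by 1.8 kcal/mol. With the low modes treated apart, going from electronic energy to free energy (low modes after Grimme, 1 atm) at B3LYP-D3(BJ)/def2-SVP in the gas phase lowers the barrier, counted from the reactant at its lowest located minimum, by 1.7 kcal/mol.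

From where is all this counted? One molecule reacts here, so no partners have to be brought together. Every barrier so far starts at the reactant at its lowest located minimum. The path itself offers a second starting point, the minimum at its reactant end, and from there the calculation gives a barrier of 28.1 kcal/mol in electronic energy above the minimum at the reactant end of the path at ωB97M-V/def2-TZVP//B3LYP-D3(BJ)/def2-SVP in the gas phase.

Where does the step lead? The path ends at the vinylketene `C=CC(=C=O)C(F)F`. The step has a reaction energy in electronic energy between the minima at the two ends of the path at B3LYP-D3(BJ)/def2-SVP in the gas phase that comes to -3.8 kcal/mol. It also has a reaction energy in electronic energy between the minima at the two ends of the path at ωB97M-V/def2-TZVP//B3LYP-D3(BJ)/def2-SVP in the gas phase that comes to -1.8 kcal/mol.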